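Which groups sit on the reacting atoms, and what can be trusted before any energy is known? Only the drawing can say: `CC[c:3]1o[cH:1][cH:4][cH:6]1.COC(=O)C[CH:8]=[O:9]>>CC[C@@:3]12O[C@@H:1]([CH:4]=[CH:6]1)[O:9][C@@H:8]2CC(=O)OC`. In the five-membered ring the ethyl group stands on C3 and C1 bears a hydrogen, and the ring oxygen links these two carbons. C8 is the aldehyde carbon, double-bonded to O9, and a methylene group joins C8 to the ester group.

Which bonds have to change? C3-C8 forms and C1-O9 forms. C8-O9 drops to a single bond, C3-C6 drops to a single bond, C4-C1 drops to a single bond, and C4-C6 rises to a double bond. At the transition state the reacting atoms form a ring of six atoms, and the approach is exo.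

The step drawn here, read from left to right, is a hetero-Diels-Alder reaction of a diene with a heterodienophile.

What could one expect from the structures alone? The forecaster reasoned that the ester group would pull electron density from the aldehyde and make C8 a better electrophile. It expected that to ease the barrier relative to a plain aliphatic aldehyde. The barrier was still expected to be the usual one of uncatalysed cycloadditions between this ring and carbonyl partners. The forecaster reasoned that the ring would give up its aromatic stabilisation and that the strong carbonyl double bond would be given up as well. It concluded that the step should end uphill in electronic energy.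

A sceptic first asks what any energy is meant to describe. Here the level is ωB97M-V/def2-TZVP//B3LYP-D3(BJ)/def2-SVP in the gas phase, energies are told in electronic energy and a barrier is measured from the separated molecules, save where something else is named.

How high, then, is the saddle point? The calculation arrives at a barrier of 24.4 kcal/mol at ωB97M-V/def2-TZVP//B3LYP-D3(BJ)/def2-SVP in the gas phase, in electronic energy, above the separated molecules. The blind forecast of 30.0 kcal/mol for the barrier in electronic energy above the separated molecules at ωB97M-V/def2-TZVP//B3LYP-D3(BJ)/def2-SVP in the gas phase lies 5.6 kcal/mol over the calculated value.

Does a real molecule start from the bottom of its well? Zero-point energy is the vibrational energy that a molecule keeps even in its lowest state. With that term included, the climb stands at a barrier of 26.6 kcal/mol at ωB97M-V/def2-TZVP//B3LYP-D3(BJ)/def2-SVP in the gas phase, in electronic energy with zero-point energy, above the separated molecules. Enthalpy comes next, with a barrier of 25.5 kcal/mol at ωB97M-V/def2-TZVP//B3LYP-D3(BJ)/def2-SVP in the gas phase, in enthalpy, above the separated molecules. Free energy brings a barrier of 41.4 kcal/mol at ωB97M-V/def2-TZVP//B3LYP-D3(BJ)/def2-SVP in the gas phase, in free energy (harmonic, 1 atm), above the separated molecules. What of the low modes? Their treatment gives a barrier of 41.4 kcal/mol at ωB97M-V/def2-TZVP//B3LYP-D3(BJ)/def2-SVP in the gas phase, in free energy (low modes after Grimme, 1 atm), above the separated molecules. And the standard state? The harmonic count now has a barrier of 39.5 kcal/mol at ωB97M-V/def2-TZVP//B3LYP-D3(BJ)/def2-SVP in the gas phase, in free energy (harmonic, 1 M), above the separated molecules, and the count with treated low modes has a barrier of 39.5 kcal/mol at ωB97M-V/def2-TZVP//B3LYP-D3(BJ)/def2-SVP in the gas phase, in free energy (low modes after Grimme, 1 M), above the separated molecules.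

One question remains open: from where should the count begin? The two partners can also start as a complex, and that zero yields a barrier of 31.8 kcal/mol at ωB97M-V/def2-TZVP//B3LYP-D3(BJ)/def2-SVP in the gas phase, in electronic energy, above the complex of the two partners. The free-energy count from that same complex comes to a barrier of 35.4 kcal/mol at ωB97M-V/def2-TZVP//B3LYP-D3(BJ)/def2-SVP in the gas phase, in free energy (low modes after Grimme, 1 M), above the complex of the two partners.

Where does the step lead?
The path closes with a reaction energy of 7.1 kcal/mol at ωB97M-V/def2-TZVP//B3LYP-D3(BJ)/def2-SVP in the gas phase, in electronic energy, between the minima at the two ends of the path.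
A second level gives a reaction energy of 12.7 kcal/mol at B3LYP-D3(BJ)/def2-SVP in the gas phase, in electronic energy, between the minima at the two ends of the path.
The free molecules show a reaction energy of -0.3 kcal/mol at ωB97M-V/def2-TZVP//B3LYP-D3(BJ)/def2-SVP in the gas phase, in electronic energy, between the separate, relaxed molecules of the two sides.
The blind forecast of 4.0 kcal/mol for the reaction energy in electronic energy between the separate, relaxed molecules of the two sides at ωB97M-V/def2-TZVP//B3LYP-D3(BJ)/def2-SVP in the gas phase lies 4.3 kcal/mol over the calculated value.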